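Let us put the step on the board, bonds first: `C[C:4]#[N+:2][N-:5]/[C:3](C)=[N:7]/c1cccc(F)c1>>C[c:4]1[n:2][n:5][c:3](C)[n:7]1-c1cccc(F)c1`. C4-N7 is the one bond that forms, and the drawing has none that breaks. C4 carries a methyl group and is drawn triple-bonded to N2. N2 carries the formal plus charge and N5 the formal minus charge. C3 carries the second methyl group and is drawn with a double bond to N7, and N7 carries the fluorophenyl ring. On the right, C4-N2 drops to a double bond, N5-C3 gains double-bond character and C3-N7 drops to a single bond. The product is a ring of five atoms, three nitrogens and two carbons, with both formal charges gone. The step drawn here, read from left to right, is a ring closure of an N-imidoyl nitrile imine to a 4H-1,2,4-triazole.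

Three questions stand open for us. How far apart are C4 and N7 at the transition state? How much of the new bond is there by then, and what has the chain around it done? Does charge move between the two ends of the new bond?

We take the distance to begin with. The optimised saddle point has C4-N7 at 2.47 Å at the transition state, and the path closes with C4-N7 at 1.39 Å at the product end of the path. Now the bonds themselves. Charges are IAO charges and bond orders are Wiberg bond orders in the IAO basis, at B3LYP-D3(BJ)/def2-SVP. Our starting entry is C4-N7 with a bond order of 0.17 at the transition state. C4-N7 stands at 11% of its change in bond order. Along the chain we read C4-N2 with a bond order of 2.29, N5-C3 with a bond order of 1.21 and C3-N7 with a bond order of 1.62. The transition state is early, and along the path the bonds change in one stage.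

What about the charges on the two atoms that are joining? The calculation places C4 with a charge of 0.10 e at the reactant end of the path and N7 with a charge of -0.36 e. Beside them we set C4 with a charge of 0.16 e at the transition state and N7 with a charge of -0.35 e.

Now the height of the step. Barriers are counted from the minimum at the reactant end of the path; unless something else is named they are given in electronic energy, in the gas phase, at ωB97M-V/def2-TZVP//B3LYP-D3(BJ)/def2-SVP. For this closure the calculation gives a 4.1 kcal/mol barrier in electronic energy above the minimum at the reactant end of the path at ωB97M-V/def2-TZVP//B3LYP-D3(BJ)/def2-SVP in the gas phase. Where does the step end? The ring comes out with a reaction energy in electronic energy between the minima at the two ends of the path at ωB97M-V/def2-TZVP//B3LYP-D3(BJ)/def2-SVP in the gas phase that comes to -57.7 kcal/mol.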